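The forecaster's first thought on seeing the structures is that a cyano group should hop from nitrogen onto the neighbouring carbon. Let us put the drawing up so that we all look at the same thing: `[H]/[N:9]=[N+:7](\[C:4]#N)[CH-:2]C>>[H]/[N:9]=[N:7]/[CH:2](C)[C:4]#N`. In the reactant `[H]/[N:9]=[N+:7](\[C:4]#N)[CH-:2]C`, N7 carries the formal positive charge and holds the cyano carbon C4, while C2 next door carries the formal negative charge and a methyl group. In the product `[H]/[N:9]=[N:7]/[CH:2](C)[C:4]#N` both formal charges are gone and C4 sits on C2. From the drawing alone, then, C2-C4 forms and N7-C4 breaks, and C2, C4 and N7 make up a three-membered ring at the saddle point, with N9 outside it.

The forecaster reasoned that cancelling two formal charges should release a great deal of energy. It reasoned that the cyano carbon could bind to N7 and C2 at once, and that the triple bond could take up some of the displaced electron density. The forecaster pictured the lone pair on C2 attacking C4 from the side, and it thought that the methyl group should not get in the way. The forecaster concluded that a large driving force and an easy bridge should keep the barrier small. It also expected an early transition state, with N7-C4 expected to be stretched only a little and C2-C4 expected to be still long.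

Now we go to the calculation, geometry before energy. We start with the bond that has to let go, and the optimised structures have an N7-C4 distance of 1.38 Å at the reactant end of the path and an N7-C4 distance of 1.48 Å at the transition state. On that stretched bond, the forecast of 1.60 Å for N7-C4 came out 0.12 Å too long, which counts as a hit. Next we ask where C4 stands relative to its new partner, and the saddle point shows a C2-C4 distance of 1.80 Å, against a C2-C4 distance of 1.47 Å at the product end of the path. The blind forecast of 2.05 Å for C2-C4 at the transition state came out 0.25 Å too long.

Lengths are one measure of the changing bonds, and bond orders are another. A word on conventions: the charges are IAO charges and the bond orders are of Wiberg's kind, in the IAO basis, at B3LYP-D3(BJ)/def2-SVP. In these terms we find a C2-C4 bond order of 0.46 at the transition state and an N7-C4 bond order of 0.81. Expressed as progress, C2-C4 stands at 44% of its change in bond order, and N7-C4 stands at 23% of its change in bond order. Put into a single figure, on average the two forming and breaking bonds stand at 34% of their change in bond order. As to the place of the saddle point along the path, the blind forecast that the transition state would be early holds: the saddle point is early.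

What remains on our whiteboard is the energy. For everything that comes now, the level is ωB97M-V/def2-TZVP//B3LYP-D3(BJ)/def2-SVP in the gas phase and the energies are given in electronic energy, unless something else is named; a barrier is counted from the minimum at the reactant end of the path. For the two ends of the path, the calculation gives a -36.4 kcal/mol reaction energy in electronic energy between the minima at the two ends of the path at ωB97M-V/def2-TZVP//B3LYP-D3(BJ)/def2-SVP in the gas phase. The climb to the three-membered ring comes out as a 36.0 kcal/mol barrier in electronic energy above the minimum at the reactant end of the path at ωB97M-V/def2-TZVP//B3LYP-D3(BJ)/def2-SVP in the gas phase. For the height of that climb, the blind forecast of 12.0 kcal/mol for the barrier in electronic energy above the minimum at the reactant end of the path at ωB97M-V/def2-TZVP//B3LYP-D3(BJ)/def2-SVP in the gas phase came out 24.0 kcal/mol too low.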